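The groups next to the metal come first in this step, where a copper amidate meets a heteroaryl bromide: `CCc1nc(CC)n2nc(-c3ccccc3)[c:4]([Br:1])c2n1.[Cu:3]<-1([N:2]2C(CCC2)=O)<-[n]2c(-c3cc(C(C)(C)C)cc[n]13)cc(C(C)(C)C)cc2>>[Cu:3]<-1([N:2]2C(CCC2)=O)([c:4]2c(nn3c2nc(nc3CC)CC)-c2ccccc2)([Br:1])<-[n]2c(cc(C(C)(C)C)cc2)-c2cc(C(C)(C)C)cc[n]21`

At the start Cu3 bears di-tert-butylbipyridine and a deprotonated pyrrolidinone. Each pyridine ring of the chelate carries a tert-butyl group, and N2 sits in the lactam ring beside the carbonyl carbon. Behind the energies and coordinates stands a neural network potential, OrbMol v2. The partner is a fused pyrazolotriazine: C4 belongs to its pyrazole ring and carries Br1, a phenyl group sits on the neighbouring carbon, and ethyl groups sit on the triazine ring. The step is the cleavage of an aryl-halogen bond at a neutral copper complex, an oxidative addition. In the drawing Cu3-C4 and Cu3-Br1 form while C4-Br1 breaks. N2 and the chelate stay on Cu3 in both drawings, and the phenyl and ethyl groups remain on the fused rings. At the start the two molecules form one complex. At the start the aryl halide lies beside the complex and is not bound to Cu3, so the barrier holds its whole approach. All three points were treated as singlets.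

The drawing leaves several matters open. How far has C4-Br1 stretched when the saddle point is reached? Has Cu3 already taken hold of both C4 and Br1 there, or of a single atom? How does the angle at the metal open on the way to the finish, and what happens to the amide nitrogen? What does the passage cost, and where does the final form lie against the start?

Bond lengths and angles take up these matters in turn. C4-Br1 passes from 1.87 Å at the outset to 2.22 Å at the top and to 2.91 Å at the finish. At the top Cu3-C4 is 2.01 Å, at the finish 1.87 Å, and Cu3-Br1 is 2.37 Å at the top and 2.31 Å at the finish. The angle C4-Cu3-Br1 runs from 60° at the top to 88° at the finish, and the angle N2-Cu3-C4 is 97° at the top and 86° at the finish. At the top Cu3-N2 is 2.00 Å, at the finish 1.90 Å.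

OrbMol v2 imitates ωB97M-V/def2-TZVPD; a small network taught at this level on similar steps corrected its electronic energies. The electronic energies hold no zero-point energy. Gas-phase electronic energy is meant, counted from the starting form. The passage demands a climb of 34.1 kcal/mol to the saddle point. The start is one located arrangement of the partners, in one conformer, which need not be the lowest. Counted from the start, the final form is 25.3 kcal/mol higher. The finish then faces 8.8 kcal/mol for the reverse step. The earlier and later steps of the cycle were not computed. At the end of this step one nitrogen of the chelating ligand is held only loosely by copper.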